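The bonds to account for in `CC(=O)O[C:4]1=[C:5](C)[CH2:6]C[CH2:3]1>>CC(=O)O[C:4]1=[CH:3]C[CH:6]=[C:5]1C.[H][H]` are three: H6-H3 forms, H6-C6 breaks and C3-H3 breaks. Those two hydrogens leave the ring as one molecule of dihydrogen. The double bond has to shift as well: C6-C5 rises to a double bond, C4-C3 rises to a double bond, and C5-C4 drops to a single bond.

That is the acetoxy member, starting from `CC(=O)O[C:4]1=[C:5](C)[CH2:6]C[CH2:3]1`. Its partner, the 4-methoxyphenyl member, starts from `COc1ccc([C:4]2=[C:5](C)[CH2:6]C[CH2:3]2)cc1` and uses the same ring atoms. I read this as a plain swap of one group, and the group sits on C4. C4 itself gives up no hydrogen. It stands next to C3, which gives up H3, and C5 separates it from C6, which gives up H6.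

What does the swap do to the height of the barrier? Does it reach C3-H3, the breaking bond beside the group? And what of H6-C6, one atom further off?

The setting, unless another is named: electronic energy, ωB97M-V/def2-TZVP//B3LYP-D3(BJ)/def2-SVP, the gas phase, with a barrier measured from the reactant at its lowest located minimum. Across the pair, the calculation finds that from the 4-methoxyphenyl member to the acetoxy member the barrier in electronic energy above the reactant at its lowest located minimum at ωB97M-V/def2-TZVP//B3LYP-D3(BJ)/def2-SVP in the gas phase goes up by 2.1 kcal/mol, from 64.6 kcal/mol to 66.7 kcal/mol.

Now the two transition states. The bond to check beside the group is C3-H3, and the one to hold it against is H6-C6. In the optimised structures, H6-C6 at the transition state of the 4-methoxyphenyl member, 1.59 Å, and C3-H3, 1.57 Å, are about the same, and H6-C6 at the transition state of the acetoxy member, 1.57 Å, and C3-H3, 1.57 Å, are about the same.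

Lengths are one yardstick, and bond orders are another. The bond orders are of Wiberg's kind, in the IAO basis, at B3LYP-D3(BJ)/def2-SVP. On that count, at the transition state of the 4-methoxyphenyl member, H6-C6 and C3-H3 are about equally far along, and at the transition state of the acetoxy member, H6-C6 and C3-H3 are about equally far along.

That leaves the forming H6-H3 and the evenness of the whole change: the two members are about the same in the H6-H3 distance, the H6-C6 distance, the C3-H3 distance, the mean share of their change in bond order that the three forming and breaking bonds have made and the synchronicity, all at the transition state.

Where on the path does the saddle point stand? The transition state is central in both members.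

And where does the step end? At the product side, the reaction energy in electronic energy between the separate, relaxed molecules of the two sides at ωB97M-V/def2-TZVP//B3LYP-D3(BJ)/def2-SVP in the gas phase for the 4-methoxyphenyl member, 33.1 kcal/mol, and that for the acetoxy member, 33.3 kcal/mol, are about the same.

Finally, for the method behind the geometries, the barrier in electronic energy above the reactant at its lowest located minimum at B3LYP-D3(BJ)/def2-SVP in the gas phase for the acetoxy member, 62.2 kcal/mol, is higher than that for the 4-methoxyphenyl member, 60.9 kcal/mol.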